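Groups at the reacting atoms, read off `[CH3:4][OH:1].FC(F)[C:9](c1ccccn1)=[O:8]>>[CH2:4]=[O:1].FC(F)[C@@H:9](c1ccccn1)[OH:8]`: C4 is the methyl carbon of methanol, bonded to the hydroxyl oxygen O1 and carrying H4, and O1 carries H1; C9 is the ketone carbon of the partner, double-bonded to O8, with a difluoromethyl group on one side and a pyridine ring on the other, attached through the ring carbon next to the ring nitrogen. As drawn, from left to right, this step is an uncatalysed transfer of two hydrogens from an alcohol to a carbonyl group. H4-C4 breaks and H4 passes to C9, where H4-C9 forms. O1-H1 breaks and H1 passes to O8, where H1-O8 forms. C4-O1 rises to a double bond, and methanol is turned into formaldehyde, with two hydrogens on C4 and none on O1. C9-O8 drops to a single bond, and the ketone is turned into an alcohol with O8 as its hydroxyl oxygen. C9 in that alcohol bears four different groups: H4, O8, the difluoromethyl group and the pyridine ring. The product is drawn as one enantiomer, with a defined configuration at C9. Barriers are told in electronic energy, at B3LYP-D3(BJ)/def2-SVP; the geometries are those optimised in the gas phase, and a solvent model enters by single-point energies on them; each barrier stands above the separated molecules. For this step a barrier of 23.7 kcal/mol in a conductor-like polarizable continuum model of acetonitrile stands beside one of 23.0 kcal/mol in the SMD (solvation model based on density) continuum model of acetonitrile: the change of model shifts the barrier by -0.7 kcal/mol. Among the steps counted for the class, 249 in all, the shift of the barrier has -0.8 kcal/mol as its median and -1.0 kcal/mol to -0.5 kcal/mol as the span of eight in ten; this step, itself counted, lies within that span. As for a further step of this class, take 0.8 kcal/mol off the value in the conductor-like model of acetonitrile, and the result estimates that step's barrier in the SMD model of acetonitrile; the margin that goes with the estimate is 0.3 kcal/mol, the span's greatest distance from the median; no error of a continuum model is in that margin, only the spread of the shift. Taking this step as the case, 23.7 kcal/mol less 0.8 kcal/mol is 22.9 kcal/mol; computed in the SMD model of acetonitrile, the barrier is 23.0 kcal/mol; the gap, 0.1 kcal/mol, lies inside the margin; with nothing taken off the gap would be 0.7 kcal/mol. On the same geometries the more reliable ωB97M-V/def2-TZVP puts this step's gas-phase barrier 9.1 kcal/mol higher than B3LYP-D3(BJ)/def2-SVP does.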